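On seeing `CO[C:7](=O)[C@@:4]1(C)[CH:3]=[CH:2][C:5](c2ccccn2)=[CH:6]1>>CO[C:7](=O)[C@@H:3]1[C:4](C)=[CH:6][C:5](c2ccccn2)=[CH:2]1`, the forecaster reasoned that the migrating carbon C7 would bridge the two closely similar ring carbons C4 and C3.

As drawn, from left to right, this step is a [1,5]-sigmatropic shift of an acyl group around a cyclopentadiene ring.

The drawing shows a ring of five carbons. C7 is the carbonyl carbon of the methyl ester, and in the reactant it sits on C4, which also bears a methyl group. C3 is the next ring carbon and carries one hydrogen, which it keeps. C5 carries the pyridyl group. C7-C4 breaks and C7-C3 forms. In the same step C3-C2 drops to a single bond, C4-C6 rises to a double bond, C5-C6 drops to a single bond and C2-C5 rises to a double bond. The methyl group stays on C4 throughout.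

The forecaster judged an ester carbon a comparatively willing migrator. It reasoned that the carbonyl carbon could accept electron density from the ring during the move. It thought that C7 could then span both ring carbons with partial bonds and still be stabilised. The forecaster concluded that the barrier should reflect this willingness. From the close match of the two ring carbons it expected a central transition state. Both partial bonds should be similar in length, with the forming bond C7-C3 slightly shorter than the breaking bond C7-C4.

Now the optimised structures. The bond that has to go starts with a C7-C4 distance of 1.53 Å at the reactant end of the path. In the optimised transition state, the breaking side shows a C7-C4 distance of 1.91 Å at the transition state, and the forecast of 2.20 Å for C7-C4 was 0.29 Å too long. The forming side shows a C7-C3 distance of 1.90 Å, and the forecast of 2.15 Å for C7-C3 was 0.25 Å too long. C7-C3 at the transition state, 1.90 Å, and C7-C4, 1.91 Å, are about the same. The finished bond then has a C7-C3 distance of 1.52 Å at the product end of the path.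

Distances are one way to follow the change, and the electrons are another. To follow them along the path, note that the bond orders are of Wiberg's kind, in the IAO basis and the charges are IAO charges, at B3LYP-D3(BJ)/def2-SVP. The transition state pairs C7-C3 with a bond order of 0.42 at the transition state and C7-C4 with a bond order of 0.42. In the ring stand C4-C6 with a bond order of 1.33 and C2-C5 with a bond order of 1.36, the two bonds drawn double in the product. Beside them stand C3-C2 with a bond order of 1.37 at the transition state and C5-C6 with a bond order of 1.40, the two drawn double in the reactant.

What do the two bonds at C7 say about the shape of this point? C7-C3 has covered 45% of the way to its product bond order at the transition state, and C7-C4 has covered 55% of the way to its product bond order. On average the two forming and breaking bonds stand at 50% of their change in bond order. The blind forecast that the transition state would be central holds: this is a central transition state. The path runs in one stage.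

Energies come next, and the level is ωB97M-V/def2-TZVP//B3LYP-D3(BJ)/def2-SVP in the gas phase and the energies are given in free energy (low modes after Grimme, 1 atm), unless something else is named; a barrier is counted from the reactant at its lowest located minimum. Across the whole step the calculation gives a reaction energy of -3.3 kcal/mol in free energy (low modes after Grimme, 1 atm) between the separate, relaxed molecules of the two sides at ωB97M-V/def2-TZVP//B3LYP-D3(BJ)/def2-SVP in the gas phase. The climb comes out as a barrier of 30.5 kcal/mol in free energy (low modes after Grimme, 1 atm) above the reactant at its lowest located minimum at ωB97M-V/def2-TZVP//B3LYP-D3(BJ)/def2-SVP in the gas phase. The blind forecast of 27.0 kcal/mol for the barrier in free energy (low modes after Grimme, 1 atm) above the reactant at its lowest located minimum at ωB97M-V/def2-TZVP//B3LYP-D3(BJ)/def2-SVP in the gas phase was 3.5 kcal/mol too low.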